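The two reactions differ in one atom: the trifluoromethyl group carries a third fluorine at the place where the difluoromethyl group carries a hydrogen. Everything else is shared. The trifluoromethyl member is drawn as `CC[N+:4](=[CH2:9])[O-:5].C/[N:3]=[CH:1]/CC(F)(F)F>>CC[N:4]1[CH2:9][N:3](C)[C@@H:1](CC(F)(F)F)[O:5]1`, and the difluoromethyl member as `CC[N+:4](=[CH2:9])[O-:5].C/[N:3]=[CH:1]/CC(F)F>>CC[N:4]1[CH2:9][N:3](C)[C@@H:1](CC(F)F)[O:5]1`.

Before any number, what do the drawings settle? C9-N3 forms and O5-C1 forms, and the product holds a ring of five atoms: N4, C9, N3, C1 and O5. C9-N4 drops to a single bond, and N3-C1 drops to a single bond. The fluorinated group stands on a methylene carbon, and that methylene carbon stands on C1. The fluorinated carbon is thus two bonds from C1, neither a reacting atom nor a neighbour of one.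

So what has to be known? Does a change at that remove reach the barrier at all, and in which direction? If it does, does it show in the bond at C1, in the bond at C9, or in both?

A barrier has to be defined before it can be compared. Unless something else is named, an energy here is an electronic energy at ωB97M-V/def2-TZVP on geometries from B3LYP-D3(BJ)/def2-SVP in the gas phase, and a barrier is counted from the separated molecules. In the calculation, going from the trifluoromethyl member to the difluoromethyl member lowers the barrier in electronic energy above the separated molecules at ωB97M-V/def2-TZVP//B3LYP-D3(BJ)/def2-SVP in the gas phase by 1.1 kcal/mol, from 8.7 kcal/mol to 7.6 kcal/mol.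

What, then, differs at the two transition states? Any talk of how far a bond has come needs its measure as well. Bond orders are Wiberg bond orders in the IAO basis, at B3LYP-D3(BJ)/def2-SVP. Where on the path do these saddle points stand? The transition state is early in both members.

The fluorinated group is attached on the side of C1. The bond to ask about next is O5-C1, the new bond at that carbon. How long is it in each optimised structure? O5-C1 at the transition state of the difluoromethyl member, 2.19 Å, is longer than that bond at the transition state of the trifluoromethyl member, 2.12 Å. What about C9-N3, and how far has each new bond come in its bond order? The two members are about the same in the C9-N3 distance, the share of its change in bond order that C9-N3 has made and the share of its change in bond order that O5-C1 has made, all at the transition state.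

Where does each step end? The products are `CCN1CN(C)[C@@H](CC(F)(F)F)O1` and `CCN1CN(C)[C@@H](CC(F)F)O1`. For these two, the reaction energy in electronic energy between the separate, relaxed molecules of the two sides at ωB97M-V/def2-TZVP//B3LYP-D3(BJ)/def2-SVP in the gas phase for the difluoromethyl member, -27.6 kcal/mol, is lower than that for the trifluoromethyl member, -26.2 kcal/mol.

How much of the barrier comparison hangs on the energy method? The geometries have electronic energies of their own, and the barrier in electronic energy above the separated molecules at B3LYP-D3(BJ)/def2-SVP in the gas phase for the trifluoromethyl member, 4.6 kcal/mol, is higher than that for the difluoromethyl member, 2.8 kcal/mol.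

Does the O5-C1 distance at the transition state go along with the barrier in this pair?

In this pair the lower barrier in electronic energy above the separated molecules at ωB97M-V/def2-TZVP//B3LYP-D3(BJ)/def2-SVP in the gas phase goes with the longer O5-C1 distance at the transition state.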